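Two methyl groups on one ring carbon, a hydrogen and a methylene arm ending in a cyano group on the other: that is what you can read straight off the left side of `C[C:5]1(C)[C:1](=O)[O:3][C@@H:7]1CC#N>>C[C:5](C)=[CH:7]CC#N.O=[C:1]=[O:3]`. As drawn, from left to right, this step is a loss of carbon dioxide from a beta-lactone ([2+2] cycloreversion to an alkene).

Now take the reactant apart. What is the ring? It has four members: C5, C1, O3 and C7. C1 is the carbonyl carbon, with an oxygen outside the ring joined to it by a double bond, and it is also joined to the ring oxygen O3, so the ester group lies inside the ring. What sits on C5? Two methyl groups and no hydrogen, besides its ring bonds to C1 and C7. And on C7? One hydrogen, the ring oxygen O3, and the methylene that carries the cyano group. C7 is the one stereocentre drawn in the reactant. The cyano group stays outside the change: none of its bonds is among those that alter, and the methylene between it and C7 keeps its bonds as well.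

Which bonds must change? Two ring bonds are lost. C5-C1 breaks. C7-O3 breaks. The other two ring bonds stay and change their order: C5-C7 rises to a double bond, and O3-C1 rises to a double bond. What leaves is carbon dioxide, with C1 now bearing two doubly bonded oxygens, O3 among them. What remains is an open-chain alkene, and the stereocentre at C7 is gone.

Geometries from B3LYP-D3(BJ)/def2-SVP; on them electronic energies in the gas phase, barriers from the reactant at its lowest located minimum. At M06-2X/def2-TZVP this step's barrier is 46.3 kcal/mol, at ωB97M-V/def2-TZVP 45.3 kcal/mol: a move by -1.0 kcal/mol. For that change the class's median is -0.6 kcal/mol over 167 steps computed alike; eight of ten lie between -1.2 kcal/mol and 0.0 kcal/mol; this step lies inside that span. A next step of this class computed alike: its barrier at M06-2X/def2-TZVP plus the class's median, give or take 0.6 kcal/mol, is what to expect at ωB97M-V/def2-TZVP: it held in eight of ten or more of these steps. For this step too the sum came within the allowance: 45.7 kcal/mol, 0.4 kcal/mol from its barrier at ωB97M-V/def2-TZVP; taken as it is, the barrier at M06-2X/def2-TZVP misses that at ωB97M-V/def2-TZVP by 1.0 kcal/mol; this step is itself among the 167 steps counted.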